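The bonds to be made and broken are read from the labels of `[CH:4]#[N+:6][NH-:2].CO/[CH:7]=[CH:1]/C>>CO[C@@H:7]1[CH:4]=[N:6][NH:2][C@H:1]1C`. As drawn, from left to right, this step is a 1,3-dipolar cycloaddition of a nitrile imine to an alkene. Two bonds form, C4-C7 and N2-C1, and each joins an end of the nitrile imine to a carbon of the alkene. The nitrile imine is a chain of three heavy atoms: C4 carries one hydrogen and a triple bond to N6, N6 bears a formal positive charge, and N2 carries one hydrogen and a formal negative charge. The alkene is drawn trans, with a methoxy group and one hydrogen on C7 and a methyl group and one hydrogen on C1. C7-C1 drops to a single bond, and C4-N6, drawn triple in the nitrile imine, is double in the product. That product is an uncharged five-membered ring of C7, C4, N6, N2 and C1, with stereocentres at C7 and C1. Nothing was optimised in a solvent model: the gas-phase geometries are kept, and the energy in such a model is computed on them as they are; every barrier is taken from the separated molecules; the level is B3LYP-D3(BJ)/def2-SVP throughout, and the kind of energy is electronic. For this step a barrier of 9.5 kcal/mol in the gas phase stands beside one of 10.9 kcal/mol in a conductor-like polarizable continuum model of toluene: the change of medium shifts the barrier by +1.4 kcal/mol. Among the steps counted for the class, 217 in all, this change of medium moves the barrier by +1.2 kcal/mol in the median; +0.8 kcal/mol to +1.7 kcal/mol covers eight of ten steps; this step belongs to those counted and lies within that span. With a further step of the class in view, the barrier in the gas phase plus 1.2 kcal/mol serves as the estimate of the one in the conductor-like model of toluene; that estimate has a margin of 0.5 kcal/mol, the span's greatest distance from the median; no error of a continuum model is in that margin, only the spread of the shift. Taking this step as the case, 9.5 kcal/mol plus 1.2 kcal/mol is 10.7 kcal/mol; computed in the conductor-like model of toluene, the barrier is 10.9 kcal/mol; the two lie 0.2 kcal/mol apart, inside the margin; with nothing added the gap would be 1.4 kcal/mol.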